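Look with me at what sits on the reacting atoms of `C1CC([C@@H]2C[C@@H:3]3[N:1]=[N:7][C@H:5]2[CH:2]=[N:4]3)C1`. C3 carries two nitrogens, N1 of the azo unit and N4 of the imine, and a methylene group joins it to the ring carbon with the cyclobutyl group. C5 carries N7, the imine carbon C2 and that same cyclobutyl-bearing ring carbon. C2 is doubly bonded to N4, and N4 closes back to C3, so the imine links the two carbons that hold the azo unit.

Now you can write the step itself: `C1CC([C@@H]2C[C@@H:3]3[N:1]=[N:7][C@H:5]2[CH:2]=[N:4]3)C1>>C1CC([C@@H]2C[CH:3]=[N:4][CH:2]=[CH:5]2)C1.[N:7]#[N:1]`. The step drawn here, read from left to right, is a retro-Diels-Alder loss of dinitrogen from the bicyclic adduct of an azine and an alkene. Compare the two sides and you see that C5-N7 and N1-C3 break, and N7-N1 leaves as dinitrogen. C5-C2 and C3-N4 rise to a double bond, while N4-C2 drops to a single bond.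

What would you forecast from these structures alone? The forecaster reasoned that the lone pair on N4 would stabilise the electron deficiency developing at C3 as N1-C3 stretched. It thought two nitrogens on one carbon would weaken N1-C3, and it expected less help at C5. It concluded that N1-C3 would lengthen ahead of C5-N7 on a path of one stage with a single transition state and no intermediate. The forecaster reasoned that the large driving force should place the transition state short of the product. It thought the electronic reorganisation would keep it from being very early, and it concluded that the position would be central. The forecaster expected an easy loss of dinitrogen, and it reasoned that imine conjugation would lower the barrier further.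

Now turn to the calculation. Here the level is B3LYP-D3(BJ)/def2-SVP in the gas phase, energies are told in electronic energy and a barrier is measured from the minimum at the reactant end of the path, save where something else is named. Bond orders are Wiberg bond orders in the IAO basis.

Where does the transition state lie? The transition state lies at 28% of the stretch of the path in which the bonds change. Keep your eye on C5-N7 and N1-C3 at this point: 28% of the way along the stretch of the path in which the bonds change, the electronic energy at B3LYP-D3(BJ)/def2-SVP in the gas phase lies 8.3 kcal/mol above the minimum at the reactant end of the path; C5-N7 measures 1.86 Å (bond order 0.55), N1-C3 measures 1.81 Å (0.58).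

Do these two bonds change one after the other? The blind forecast that N1-C3 would change before C5-N7 along the path does not hold: along the path C5-N7 and N1-C3 change together. As for the position of the saddle point, the forecast that the transition state would be central does not hold: judged by how far the bond changes have come, the transition state is early. The forecast that the path would run in one stage holds: along the path the bonds change in one stage.

How high is the climb? The calculation gives a barrier of 12.0 kcal/mol at ωB97M-V/def2-TZVP//B3LYP-D3(BJ)/def2-SVP in the gas phase, in electronic energy, above the minimum at the reactant end of the path, beside a barrier of 8.3 kcal/mol at B3LYP-D3(BJ)/def2-SVP in the gas phase, in electronic energy, above the minimum at the reactant end of the path. The blind forecast of 28.0 kcal/mol for the barrier in electronic energy above the minimum at the reactant end of the path at B3LYP-D3(BJ)/def2-SVP in the gas phase lies 19.7 kcal/mol over the calculated value.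

Now return to C5-N7 and N1-C3 on the product side of the saddle point: 98% of the way along the stretch of the path in which the bonds change, the electronic energy at B3LYP-D3(BJ)/def2-SVP in the gas phase lies 19.6 kcal/mol below the minimum at the reactant end of the path; C5-N7 measures 2.53 Å (bond order 0.05), N1-C3 measures 2.49 Å (0.05). Mind that the point at 98% of that stretch is not the path's end: its energy stands 12.6 kcal/mol above the minimum at the product end of the path. The step has a reaction energy of -32.2 kcal/mol at B3LYP-D3(BJ)/def2-SVP in the gas phase, in electronic energy, between the minima at the two ends of the path.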